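The question: for the step `CN(C)C(=O)[C:3](=[CH2:6])[CH2:5][O:9][C:2](C(F)(F)F)=[NH:7]>>CN(C)C(=O)[C:3]([CH2:6][NH:7][C:2](C(F)(F)F)=[O:9])=[CH2:5]`, which bonds change, how high is the barrier, and what does the transition state look like?

On sight of the structures the forecaster thought that an imidate was being exchanged for a much more stable amide, and that the step should be strongly downhill. As drawn, from left to right, this step is a [3,3]-sigmatropic rearrangement of an allylic imidate to an amide (the Overman type).

The structures can be read from the imidate end. In the reactant, C2 carries the trifluoromethyl group, a double bond to N7 and a single bond to O9, and N7 bears one hydrogen. O9 is joined to the methylene carbon C5, and C5 is joined to C3. C3 carries the dimethylamide group and a double bond to the methylene end C6. The atoms N7, C2, O9, C5, C3 and C6 thus make an open chain of six, with N7 and C6 at its two ends. The bond N7-C6 forms and O9-C5 breaks. C2-O9 rises to a double bond and N7-C2 drops to a single bond. C5-C3 rises to a double bond and C3-C6 drops to a single bond. The product keeps the hydrogen on N7, which is now bonded to C2 and C6. The trifluoromethyl group stays on C2 and the dimethylamide group stays on C3.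

From the strongly downhill character the forecaster concluded that the transition state should lie early. It expected the forming bond N7-C6 to be still long there, and it expected the breaking bond O9-C5 to be only moderately stretched. The forecaster reasoned that an intramolecular step would owe its barrier mainly to enthalpy, with a modest entropic cost for freezing the chain into the chair. It expected the trifluoromethyl group to strengthen the leaving ability of the imidate oxygen and so to lower the barrier. The dimethylamide group on C3 was thought to be conjugated with the alkene in both reactant and product, and it should matter little.

The answer has three parts: the height of the climb, the lengths of the two bonds at the saddle point, and how far those bonds have come.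

On the energies, unless something else is named, barriers are counted from the reactant at its lowest located minimum and given in free energy (low modes after Grimme, 1 M), in the gas phase, at ωB97M-V/def2-TZVP//B3LYP-D3(BJ)/def2-SVP. Between the two ends of the step the calculation places a -18.1 kcal/mol reaction energy at ωB97M-V/def2-TZVP//B3LYP-D3(BJ)/def2-SVP in the gas phase, in free energy (low modes after Grimme, 1 M), between the reactant and the product, each at its lowest located minimum. The climb to the saddle point comes out as a 37.2 kcal/mol barrier at ωB97M-V/def2-TZVP//B3LYP-D3(BJ)/def2-SVP in the gas phase, in free energy (low modes after Grimme, 1 M), above the reactant at its lowest located minimum. The blind forecast of 28.0 kcal/mol for the barrier in free energy (low modes after Grimme, 1 M) above the reactant at its lowest located minimum at ωB97M-V/def2-TZVP//B3LYP-D3(BJ)/def2-SVP in the gas phase turned out 9.2 kcal/mol too low.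

The next matter is what kind of saddle point this is. The optimised structure has a single imaginary frequency of 426i cm-1. N7-C6 makes up 52% of the stretching of the two forming and breaking bonds in the imaginary mode, and O9-C5 makes up 48% of the stretching of the two forming and breaking bonds in the imaginary mode. Along the path the bonds change in one stage. At the saddle point the reacting atoms form a ring of six atoms, lying roughly as in the chair form of cyclohexane.

Now the lengths, beginning with the new bond. The path ends with N7-C6 at 1.45 Å at the product end of the path, and the saddle point has N7-C6 at 2.18 Å at the transition state. The forecast of 2.20 Å for N7-C6 turned out 0.02 Å too long, which counts as a hit. The bond that breaks starts from O9-C5 at 1.44 Å at the reactant end of the path and stands at the saddle point as O9-C5 at 2.00 Å at the transition state. The forecast of 1.92 Å for O9-C5 turned out 0.08 Å too short, which counts as a hit.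

The last part needs bond orders and charges, and the bond orders are of Wiberg's kind, in the IAO basis and the charges are IAO charges, at B3LYP-D3(BJ)/def2-SVP. For the two bonds named so far, the saddle point has N7-C6 with a bond order of 0.32 at the transition state and O9-C5 with a bond order of 0.36. On the imidate side of the ring stand C2-O9 with a bond order of 1.40 and N7-C2 with a bond order of 1.53. In the three-carbon part stand C5-C3 with a bond order of 1.38 and C3-C6 with a bond order of 1.47.

Among the charges, the oxygen of the ring has a charge of -0.32 e on O9 at the reactant end of the path and a charge of -0.43 e on O9 at the transition state. The nitrogen shows a charge of -0.48 e on N7 at the reactant end of the path and a charge of -0.45 e on N7 at the transition state. The carbon that receives the nitrogen shows a charge of -0.27 e on C6 at the reactant end of the path and a charge of -0.15 e on C6 at the transition state. The carbon that gives up the oxygen shows a charge of -0.05 e on C5 at the reactant end of the path and a charge of -0.08 e on C5 at the transition state.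

Progress along the two main bonds can be stated directly. N7-C6 has made 33% of its change in bond order, and O9-C5 has made 59% of its change in bond order. At the transition state, O9-C5 is further along than N7-C6. The two forming and breaking bonds have made 46% of their change in bond order on average at the transition state. The blind forecast that the transition state would be early does not hold: this is a central transition state.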